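`[H]/N=C1/CC[CH2:4][CH2:5][O:6]1`

The reacting atoms lie side by side in one ring: methylene carbon C5 carries the ring oxygen O6, and methylene carbon C4 is its neighbour in the ring, as drawn in `[H]/N=C1/CC[CH2:4][CH2:5][O:6]1>>[H]/N=C(/CC[CH3:4])[O+:6]=[CH-:5]`. The steps classed with this one are steps that start from one molecule, taken from two public data sets and computed anew; they share one pattern of bonds with it: a carbon-hydrogen bond forms, a carbon-carbon bond breaks, a carbon-hydrogen bond breaks and a carbon-oxygen single bond becomes a double bond. In the steps of one class the same bonds change and the same ones share an atom; the members have at most 10 non-hydrogen atoms. The reactant is a six-membered ring of five carbons and the oxygen O6. The ring carbon bonded to O6 carries an imine group outside the ring, a double bond to a nitrogen that bears one hydrogen, and two methylene groups separate that carbon from C4. C4 and C5 each bear two hydrogens, H5 among those of C5. The C5-H5 bond breaks and the C4-H5 bond forms. In the same step the C4-C5 bond breaks and the ring opens, and the C5-O6 bond rises to a double bond. The product is an open chain: C4 has become the end methyl group of a three-carbon chain on the imine carbon, and O6, with a formal positive charge, is double-bonded to C5, which bears one hydrogen and a formal negative charge. The two barriers are taken from the minimum at the reactant end of the path; one level serves throughout, B3LYP-D3(BJ)/def2-SVP in the gas phase, for geometries and harmonic frequencies too; in this class one molecule passes through the saddle point. The energy that vibrations keep at absolute zero, the zero-point energy, differs between starting point and saddle point: that difference is added to the electronic barrier. This step's barrier is 91.5 kcal/mol in electronic energy and 86.6 kcal/mol with zero-point energy: a correction of -4.9 kcal/mol. Over 199 counted steps of the class: a median correction of -4.3 kcal/mol, -5.3 kcal/mol to -3.2 kcal/mol for four in five; this step's correction lies inside that range. For a further step of the class: its electronic barrier less 4.3 kcal/mol, margin 1.1 kcal/mol: enough in at least four of five counted steps. On this step the rule predicts 87.2 kcal/mol, the calculation finds 86.6 kcal/mol, 0.6 kcal/mol away, inside the margin.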